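What has to happen to the bonds in this step: `COC(=O)[C:9]1=[C:4](c2cccc(Cl)c2)[O:5][C:8](=[O:10])[C:3]1=[O:2]>>COC(=O)[C:9]([C:4](c1cccc(Cl)c1)=[O:5])=[C:3]=[O:2].[C-:8]#[O+:10]`?

Two bonds have to break, O5-C8 and C8-C3, and the drawing joins no new pair of atoms. The step drawn here, read from left to right, is a loss of carbon monoxide from a furan-2,3-dione to an alpha-oxoketene.

Take the left side. The reactant is one molecule built on a five-membered ring of C9, C4, O5, C8 and C3, with a double bond between C9 and C4. O5 is the ring oxygen, bonded to C4 and C8. C8 and C3 are neighbouring carbonyl carbons, C8 carrying O10 and C3 carrying O2. C9 bears a methyl ester group. C4 bears a chlorophenyl ring, with the chlorine meta to the bond to C4.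

The right side has two molecules. C8 leaves the ring with O10 attached, and the pair is carbon monoxide: C8-O10 rises to a triple bond, with a formal negative charge on C8 and a formal positive charge on O10. The other product is an open chain. In it, O5-C4 rises to a double bond, which makes C4 a ketone carbon bearing the chlorophenyl ring. C9-C4 drops to a single bond, and C3-C9 rises to a double bond. C3 now has two double bonds, one to C9 and one to O2, and it is the central carbon of the ketene. C9 carries three carbon partners in this product: the ester carbon, C4 and C3.

The comparison is of electronic energies in the gas phase; one set of geometries, optimised at B3LYP-D3(BJ)/def2-SVP, serves both levels; a reaction energy is the difference between the separate, relaxed molecules of the two sides. This step's reaction energy is 21.2 kcal/mol at B3LYP-D3(BJ)/def2-SVP and 11.3 kcal/mol at ωB97M-V/def2-TZVP, a shift of -9.9 kcal/mol. Over 350 counted steps of this class, shifts run from -8.7 kcal/mol to -6.3 kcal/mol in eight cases of ten, with a median of -8.0 kcal/mol; among those counted, this step lies under that span. As to a further step of the class, its reaction energy at B3LYP-D3(BJ)/def2-SVP less 8.0 kcal/mol stands for the one at ωB97M-V/def2-TZVP, allowing 1.7 kcal/mol (how far the span above reaches from its median); the margin is on the shift between the two levels alone, not on how accurate either level is. Worked on this step, 21.2 kcal/mol less 8.0 kcal/mol makes 13.2 kcal/mol, where ωB97M-V/def2-TZVP gives 11.3 kcal/mol, 1.9 kcal/mol away, outside the margin.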